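Which bonds change in `C[C:1](=[O:8])[SiH2:5]c1ccc(Cl)cc1>>C[C:1][O:8][SiH2:5]c1ccc(Cl)cc1`, and what does each reacting atom carry on either side of the arrow?

Si5-O8 is the bond to make and Si5-C1 is the bond to break, and in the same step C1-O8 drops to a single bond. The step drawn here, read from left to right, is a 1,2-shift of silicon from carbon to oxygen in an acylsilane.

Start with the reactant, `C[C:1](=[O:8])[SiH2:5]c1ccc(Cl)cc1`, and read off the three reacting atoms. C1 is a carbonyl carbon with three neighbours: the methyl group, O8 through a double bond, and Si5 through a single bond. O8 is a terminal oxygen, bonded to C1 and to nothing else. Si5 has four neighbours: C1, two hydrogens, and one carbon of a benzene ring. That ring has six carbons, and its chlorine stands para to the silicon, on the ring carbon opposite the one bonded to Si5. The methyl group, the two hydrogens on silicon, the ring and its chlorine appear unchanged on both sides of the arrow, and none of their bonds is among those that change. Neither structure carries a formal charge, and the two are isomers, with the same atoms on each side.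

Now the product, `C[C:1][O:8][SiH2:5]c1ccc(Cl)cc1`. The new bond is Si5-O8, and O8 now links C1 to Si5. C1 bears just the methyl group and O8, and it is drawn as a neutral carbene carbon with two neighbours. Si5 still has four neighbours, with O8 in the place that C1 held.

Electronic energies in the gas phase, barriers from the reactant at its lowest located minimum; both levels on geometries from B3LYP-D3(BJ)/def2-SVP. 34.8 kcal/mol at B3LYP-D3(BJ)/def2-SVP, 27.1 kcal/mol at ωB97M-V/def2-TZVP: this step's barrier moves by -7.7 kcal/mol between the two. The 41 steps of its class computed alike show -6.8 kcal/mol in the median for that change, eight of ten between -7.7 kcal/mol and -6.7 kcal/mol: this step lies at the lower edge of that span. A next step of this class computed alike: its barrier at B3LYP-D3(BJ)/def2-SVP plus the class's median, give or take 0.9 kcal/mol, is what to expect at ωB97M-V/def2-TZVP: it held in eight of ten or more of these steps. For this step too the sum came within the allowance: 28.0 kcal/mol, 0.9 kcal/mol from its barrier at ωB97M-V/def2-TZVP; with nothing added the two barriers lie 7.7 kcal/mol apart; this step is one of the 41 steps counted.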